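`CO[CH2:9][C:4]1([Se@@:5](C)=[O:7])CCCCC1`

The bonds to make and break are these: H9-O7 forms, and H9-C9 and C4-Se5 break, in the reaction `CO[CH2:9][C:4]1([Se@@:5](C)=[O:7])CCCCC1>>CO[CH:9]=[C:4]1CCCCC1.C[Se:5][OH:7]`. As drawn, from left to right, this step is a selenoxide syn elimination. The reactant `CO[CH2:9][C:4]1([Se@@:5](C)=[O:7])CCCCC1` is a cyclohexane with two substituents on one ring carbon, C4. One is the selenium group: Se5 is bonded to C4, to a methyl group and, by a double bond, to O7, and the drawing gives Se5 a defined configuration. The other is a methoxymethyl group, whose carbon C9 carries H9 and one further hydrogen. H9 passes from C9 to O7. Se5 leaves C4 and departs with O7 and H9 as `C[Se:5][OH:7]`, a selenium atom bearing a methyl group and a hydroxyl group, with Se5 and O7 joined by a single bond. C9-C4 rises to a double bond in `CO[CH:9]=[C:4]1CCCCC1`, an enol ether in which C9 bears the methoxy group and one hydrogen and C4 is the ring carbon of the alkene. No structure was relaxed in a solvent model: each such model acts on the gas-phase geometries as they are; barriers are told in electronic energy, at B3LYP-D3(BJ)/def2-SVP; as its zero a barrier has the reactant at its lowest located minimum. The barrier of this step is 17.4 kcal/mol in the gas phase, 18.7 kcal/mol in a conductor-like polarizable continuum model of toluene, a shift of +1.3 kcal/mol with the change of medium. Among the steps counted for the class, 134 in all, this change of medium moves the barrier by +1.1 kcal/mol in the median; +0.4 kcal/mol to +1.5 kcal/mol covers eight of ten steps; this step is one of the counted; it lies within that span. If a further step of this class is in question, to get the barrier in the conductor-like model of toluene, add 1.1 kcal/mol to the one in the gas phase, the margin being 0.7 kcal/mol, the farthest that the span runs from its median; what the margin covers is the shift's spread among the counted steps, not a model's error; at 0.7 kcal/mol the margin is over half of the median's 1.1 kcal/mol: the rule says which way the barrier shifts rather than how far. Taking this step as the case, 17.4 kcal/mol plus 1.1 kcal/mol is 18.5 kcal/mol; the barrier computed in the conductor-like model of toluene is 18.7 kcal/mol; the two lie 0.2 kcal/mol apart, inside the margin; the barrier in the gas phase, left as it is, lies 1.3 kcal/mol from the value computed in the conductor-like model of toluene. B3LYP-D3(BJ)/def2-SVP puts this step's gas-phase barrier too low: on the same geometries ωB97M-V/def2-TZVP gives 25.9 kcal/mol.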